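`N#C[C:6]#[N+:9][CH-:10][C:2]1=[C:8]([CH3:5])CCCC1>>N#C/[CH:6]=[N:9]/[CH:10]=[C:2]1/CCCC[C:8]1=[CH2:5]`

`CC[C:6]#[N+:9][CH-:10][C:2]1=[C:8]([CH3:5])CCCC1>>CC/[CH:6]=[N:9]/[CH:10]=[C:2]1/CCCC[C:8]1=[CH2:5]`

The two reactions shown share their class: either one, taken from left to right as drawn, is a [1,6] shift of hydrogen from a methyl group, cis to the dipole on the far carbon of the vinyl group, to the nitrile carbon of a C-vinyl nitrile ylide, giving a 2-azatriene.

One swap separates the two structures: the cyano member has a cyano group on C6 where the ethyl member has an ethyl group. Left-hand side of both: a six-membered ring holds a double bond between C2 and C8. C8 carries the methyl carbon C5, which holds H5, and C2 carries C10. C10 bears a formal minus charge and is bonded to N9, which bears a formal plus charge and has a triple bond to C6. Right-hand side of both: a neutral molecule with no formal charges, in which C5 is a methylene end on the ring. The bond changes are the same in both members. H5-C6 forms and H5-C5 breaks. C5-C8 rises to a double bond, C2-C10 rises to a double bond, and C8-C2 drops to a single bond. The carbon-nitrogen triple bond of the left-hand side is a double bond on the right-hand side. The changed group sits directly on C6 on each side, so it stands on an atom whose bonds change: the atom that holds the new bond to H5. C5, C8 and C2 lie further off, beyond N9 and C10.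

The four numbers rest on the structures optimised at B3LYP-D3(BJ)/def2-SVP; right-hand side less left-hand side, taken between the reactant and the product, each at its lowest located minimum: that is either member's reaction energy; neither the kind of energy nor the medium changes: each number is an electronic reaction energy in the gas phase; two reaction energies within 1.0 kcal/mol of each other are too close to call; otherwise the more negative one is named as the lower.

At B3LYP-D3(BJ)/def2-SVP the reaction energy of the cyano member is -17.1 kcal/mol and that of the ethyl member -20.6 kcal/mol: a difference of 3.5 kcal/mol, and the ethyl member lies lower.

Taken at B3LYP-D3(BJ)/def2-TZVP, the reaction energy is -18.3 kcal/mol in the cyano member's case and -21.1 kcal/mol in the ethyl member's; the ethyl member's reaction energy is the lower of the two, by 2.8 kcal/mol.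

Run the ethyl member's reaction forwards and the cyano member's backwards, on paper: the energy of that exchange is the ethyl member's reaction energy less the cyano member's.

As the level changes, the cyano member's reaction energy shifts by -1.2 kcal/mol, the ethyl member's by -0.5 kcal/mol; the difference was -3.5 kcal/mol and becomes -2.8 kcal/mol: a change of 0.7 kcal/mol.

In this class, where 123 pairs of 113 reactions are counted, signs aside, the median is 0.7 kcal/mol for a reaction energy's shift and 0.4 kcal/mol for a difference's change, and 0.7 kcal/mol bounds the change in eight pairs out of ten; ranking is possible at B3LYP-D3(BJ)/def2-SVP for 88 pairs: at B3LYP-D3(BJ)/def2-TZVP the ranking comes out the same in 77, opposite in none, too close to call in 11; the pairs counted for the class include this pair.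

On a further pair from this class, estimate the difference at B3LYP-D3(BJ)/def2-TZVP by the one at B3LYP-D3(BJ)/def2-SVP; eight times out of ten the two lie within 0.7 kcal/mol; the lower member stays the lower in 77 of 88 pairs that can be ranked; a difference changes by 0.4 kcal/mol in the median, a reaction energy on its own shifts by 0.7 kcal/mol: more, though not twice as much; the counts compare one setting with the other and give no verdict on either level.

For this pair the rule is off by 0.7 kcal/mol, a miss within the 0.7 kcal/mol that covers eight pairs in ten; at B3LYP-D3(BJ)/def2-SVP as at B3LYP-D3(BJ)/def2-TZVP, the lower reaction energy belongs to the ethyl member.

How often such an estimate holds was counted on some computed cases of the class; for further cases it may hold less often.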